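`N#CC[N:8]=[N+:5]=[N-:3].C[Se][CH:6]=[CH2:4]`

In the azide, N8 bears a methylene group that carries a cyano group, and N3 is the terminal nitrogen; in the alkene, C6 bears one hydrogen and a selenium atom with a methyl group on it, and C4 is a methylene end: `N#CC[N:8]=[N+:5]=[N-:3].C[Se][CH:6]=[CH2:4]>>C[Se][C@@H:6]1[N:3]=[N:5][N:8](CC#N)[CH2:4]1`. As drawn, from left to right, this step is a 1,3-dipolar cycloaddition of an azide to an alkene. The azide is a chain of three nitrogens, N8, N5 and N3, drawn with a formal positive charge on N5 and a formal negative charge on N3. The alkene has its double bond between C6 and C4. The right-hand side holds one molecule with no formal charges: a five-membered ring made of C6, N3, N5, N8 and C4, with a double bond between N3 and N5. Two bonds are new in this ring. N8-C4 forms between the substituted nitrogen and the methylene end, and N3-C6 forms between the terminal nitrogen and the carbon bearing selenium. N8-N5 drops to a single bond, and C4-C6 drops to a single bond; no bond is gone outright. In the product, C6 is a stereocentre, drawn in one configuration, with selenium, hydrogen, N3 and C4 as its four neighbours. The comparison is of electronic energies in the gas phase; one set of geometries, optimised at B3LYP-D3(BJ)/def2-SVP, serves both levels; reaction energies are differences between the separate, relaxed molecules of the two sides. From B3LYP-D3(BJ)/def2-SVP to B3LYP-D3(BJ)/def2-TZVP this step's reaction energy goes from -30.4 kcal/mol to -24.3 kcal/mol: a shift of +6.1 kcal/mol. For this class (636 counted steps), the median shift is +6.8 kcal/mol and eight of ten fall between +6.1 kcal/mol and +8.1 kcal/mol; this step is among those counted and lies at the lower end of that span. Given a further step of the class, the estimate of the reaction energy at B3LYP-D3(BJ)/def2-TZVP is the value at B3LYP-D3(BJ)/def2-SVP plus 6.8 kcal/mol; 1.3 kcal/mol is the margin, as far as that span reaches from the median; what the margin covers is the shift's spread among the counted steps, not the error of either level. For this step the rule yields -30.4 kcal/mol plus 6.8 kcal/mol, that is -23.6 kcal/mol; the value computed at B3LYP-D3(BJ)/def2-TZVP is -24.3 kcal/mol; the difference, 0.7 kcal/mol, is inside the margin.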